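`ON=C1C[NH:7][CH2:9]1`

Which bonds have to change? Two, and the drawn structures name them: C9-H9 breaks and N7-H9 forms. The reaction reads `ON=C1C[NH:7][CH2:9]1>>ON=C1C[NH2+:7][CH-:9]1`, and the starting material is `ON=C1C[NH:7][CH2:9]1`, a ring of four atoms with an oxime group on one ring carbon. N7 and C9 are direct neighbours in that ring, so the hydrogen H9 moves from one atom to the atom next to it, and the three reacting atoms close a ring of three at the transition state. The product, `ON=C1[CH-:9][NH2+:7]C1`, carries a formal positive charge on N7 and a formal negative charge on C9.

What would somebody expect who sees only this? The forecaster reasoned from the product: adjacent opposite charges, with nothing in an isolated molecule to relieve their separation, should make the step costly in energy, and a transition state on such a path should look like the product. The forecaster allowed that the negative charge growing on the carbon might spread into the double bond of the neighbouring oxime group, which should soften the cost somewhat, and that the amine nitrogen should accept a proton readily enough. Against that, a hydrogen crossing a single bond was expected to pass through an acute three-centre arrangement, with both end atoms held in a small ring that should leave the angle scarcely any room to open. From these considerations the forecaster committed to a high barrier, to a breaking bond that should be substantially stretched, and to a forming bond that should already stand close to its final length.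

What has to be known to test this? To begin with, the method: all that comes next is what B3LYP-D3(BJ)/def2-SVP gives in the gas phase, a model of the molecule and not the molecule itself. Next, the form of the path: the path runs in one stage.

Where does the hydrogen sit at the saddle point? The geometry shows N7-H9 at 1.15 Å and C9-H9 at 1.39 Å at the transition state. What are the reference lengths? The starting structure has C9-H9 at 1.10 Å at the reactant end of the path, and the other end has N7-H9 at 1.03 Å at the product end of the path. Lengths are one gauge; do the bond orders speak as well? Here the Wiberg bond order (IAO basis) of C9-H9 at the transition state, 0.34, is smaller than that of N7-H9, 0.52. In terms of progress, N7-H9 has come 58% of the way from its reactant to its product Wiberg bond order at the transition state, and C9-H9 has come 65% of the way from its reactant to its product Wiberg bond order. The average is a mean progress of 62% over the two forming and breaking bonds (by Wiberg bond order).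

Does charge build up where the drawn product puts it? At the start the calculation finds an IAO charge of -0.16 e on C9 at the reactant end of the path, and at the saddle point an IAO charge of -0.35 e on C9 at the transition state. The migrating hydrogen carries an IAO charge of 0.31 e on H9.

Now the energies. How much does the step cost from end to end? This level gives a reaction energy of 41.7 kcal/mol in electronic energy between the minima at the two ends of the path. And the climb itself? It comes out as a barrier of 68.9 kcal/mol in electronic energy.

What became of each guess? On the energy: the forecast of 62.0 kcal/mol for the barrier in electronic energy came out 6.9 kcal/mol too low. On the character of the saddle point: the blind forecast that the transition state would be late holds: this is a late transition state. On the forming bond: the blind forecast of 1.22 Å for N7-H9 at the transition state came out 0.07 Å too long, which counts as a hit. On the breaking bond: the forecast of 1.48 Å for C9-H9 came out 0.09 Å too long, which counts as a hit.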